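Start with the two molecules as drawn. The alkene `[CH2:7]=[C:3](OC(C)=O)C(=O)OC` has two groups on one carbon: C3 carries both the ester group and the acetoxy group, while its partner in the double bond, C7, is a bare methylene end. The other molecule, `N#C[C:5]#[N+:4][O-:1]`, is a nitrile oxide with a chain of three atoms: C5 at one end, N4 in the middle and O1 at the other end. C5 carries the cyano group, and O1 carries nothing at all.

Each end of that chain has to find a carbon of the alkene, and there are two ways to pair them. One path goes by the name substituted carbon at oxygen: `N#C[C:5]#[N+:4][O-:1].COC(=O)[C:3](OC(C)=O)=[CH2:7]>>COC(=O)[C@:3]1(OC(C)=O)[O:1][N:4]=[C:5](C#N)[CH2:7]1`. In it C5-C7 forms and O1-C3 forms. The other goes by the name substituted carbon at carbon: `N#C[C:5]#[N+:4][O-:1].COC(=O)[C:3](OC(C)=O)=[CH2:7]>>COC(=O)[C@@:3]1(OC(C)=O)[C:5](C#N)=[N:4][O:1][CH2:7]1`. In it C5-C3 forms and O1-C7 forms. On either path C7-C3 drops to a single bond and C5-N4 drops to a double bond, and a five-membered ring closes. The two rings differ in what stands next to the carbon with the ester and acetoxy groups: the ring oxygen in one, the carbon with the cyano group in the other.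

What should the structures alone lead one to expect? The forecaster reasoned that the bare O1 would reach the doubly substituted C3 with little trouble. It argued that C5 with its cyano group would have to sit over the ester and acetoxy groups in the other pairing. It also thought that the cyano group would make the dipole electron-poor. The forecaster reasoned that the acetoxy oxygen would put the largest coefficient of the alkene's filled orbital on C7. It expected the empty orbital of the dipole to be largest on C5. It thought that the substituted carbon at oxygen path would match those two atoms. The forecaster expected that the substituted carbon at oxygen path would have the lower barrier, and it guessed a figure for the gap.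

Barriers are counted from the separated molecules; unless something else is named they are given in electronic energy, in the gas phase, at ωB97M-V/def2-TZVP//B3LYP-D3(BJ)/def2-SVP. The blind forecast that the substituted carbon at oxygen path would have the lower barrier holds: the barrier in electronic energy above the separated molecules at ωB97M-V/def2-TZVP//B3LYP-D3(BJ)/def2-SVP in the gas phase on the substituted carbon at carbon path, 13.8 kcal/mol, is higher than that on the substituted carbon at oxygen path, 11.0 kcal/mol. As for the gap, the blind forecast of 4.0 kcal/mol for the gap by which the substituted carbon at oxygen path would lie below the other, both barriers taken in electronic energy above the separated molecules at ωB97M-V/def2-TZVP//B3LYP-D3(BJ)/def2-SVP in the gas phase, came out 1.2 kcal/mol too large, which counts as a hit.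

The substituted carbon at oxygen path is favoured over the substituted carbon at carbon path, of the paths computed. In the calculation, the barrier in electronic energy above the separated molecules at ωB97M-V/def2-TZVP//B3LYP-D3(BJ)/def2-SVP in the gas phase of the substituted carbon at carbon path lies 2.8 kcal/mol above that of the substituted carbon at oxygen path.

Next come the two transition states themselves. The bond orders are of Wiberg's kind, in the IAO basis and the charges are IAO charges, at B3LYP-D3(BJ)/def2-SVP. The transition state is early in both paths. How far have the forming bonds come at each? The mean share of their change in bond order that the two forming bonds have made at the transition state of the substituted carbon at oxygen path, 23%, is smaller than that at the transition state of the substituted carbon at carbon path, 29%. Do the two forming bonds keep pace with each other? The synchronicity at the transition state of the substituted carbon at carbon path, 0.99, is larger than that at the transition state of the substituted carbon at oxygen path, 0.69. At the transition state of the substituted carbon at carbon path, O1-C7 and C5-C3 are about equally far along.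

Now the charges. At the two ends of the dipole, the charge on O1 at the transition state of the substituted carbon at oxygen path, -0.27 e, is more negative than that at the transition state of the substituted carbon at carbon path, -0.24 e, and the charge on C5 at the transition state of the substituted carbon at oxygen path, 0.02 e, and that at the transition state of the substituted carbon at carbon path, 0.00 e, are about the same. On the alkene side there is C7 with a charge of -0.30 e at the transition state of the substituted carbon at oxygen path beside C3 with a charge of 0.16 e. The rival transition state has C7 with a charge of -0.22 e at the transition state of the substituted carbon at carbon path beside C3 with a charge of 0.13 e.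

That leaves the two finished rings, `COC(=O)[C@@]1(OC(C)=O)CC(C#N)=NO1` and `COC(=O)[C@]1(OC(C)=O)CON=C1C#N`. Between them, the reaction energy in electronic energy between the separate, relaxed molecules of the two sides at ωB97M-V/def2-TZVP//B3LYP-D3(BJ)/def2-SVP in the gas phase on the substituted carbon at oxygen path, -54.8 kcal/mol, is lower than that on the substituted carbon at carbon path, -49.7 kcal/mol. One last pair of barriers remains: the barrier in electronic energy above the separated molecules at B3LYP-D3(BJ)/def2-SVP in the gas phase on the substituted carbon at carbon path, 10.5 kcal/mol, is higher than that on the substituted carbon at oxygen path, 6.8 kcal/mol.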